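Which bonds have to be made and broken in `CC(=O)N(C)[C:6]1=[CH:3][C@@H:5](C)[O:4]1>>CC(=O)N(C)[C:6](/[CH:3]=[CH:5]/C)=[O:4]`? As drawn, from left to right, this step is a four-electron ring opening of a 2H-oxete.

Start with the reactant, and read its ring. What is in it? Four atoms: O4, C5, C3 and C6, with O4 bonded to both C5 and C6. So you have a four-membered ring with one oxygen in it. C6 and C3 share the ring's double bond, and the other three ring bonds, C3-C5, O4-C5 and O4-C6, are drawn as single bonds.

What sits at each ring atom? C3 bears one hydrogen and nothing else. C5 bears one hydrogen and a methyl group; it is a stereocentre, and you see one configuration drawn. C6 bears no hydrogen, and its substituent outside the ring is a nitrogen. That nitrogen bears a methyl group and an acetyl group, so it is an amide nitrogen attached directly to the ring. Neither of these two groups has an atom among the labelled ones.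

Now the changes. How many bonds break? One: O4-C5 breaks. Does a bond form between two atoms that were unbonded? No. The other three changes are changes of order between atoms that are already bonded. O4-C6 rises to a double bond. C3-C5 rises to a double bond. C6-C3 drops to a single bond.

What do you have in the end? An open chain. O4 is a carbonyl oxygen bonded to C6 alone, and the nitrogen now stands between two carbonyl groups, the acetyl one and the one at C6. C3 and C5 are the two carbons of a new alkene, drawn trans, and C5, with its hydrogen and methyl group, is no stereocentre now.

B3LYP-D3(BJ)/def2-SVP for energies, geometries and harmonic frequencies alike, an ideal gas at 298.15 K and 1 atm; in this class one molecule passes through the saddle point, and barriers count from the reactant at its lowest located minimum. The Gibbs free energy of activation is the electronic barrier plus the changes in zero-point energy and thermal enthalpy, plus the entropy term, which is minus the temperature times the change in entropy. A correction of -2.2 kcal/mol leads from 18.7 kcal/mol in electronic energy to 16.5 kcal/mol in free energy. By itself the entropy term is -0.5 kcal/mol: on one molecule's way to the saddle point, translation and nearly all rotation stay as they were. Over 212 counted reactions of the class: a median of -1.9 kcal/mol, -2.6 kcal/mol to -1.0 kcal/mol for four in five; here it lies inside that range. A margin of 0.9 kcal/mol around the electronic barrier less 1.9 kcal/mol took in at least four in five of these reactions: keep it for a further reaction. 18.7 kcal/mol less 1.9 kcal/mol leaves 16.8 kcal/mol; computed: 16.5 kcal/mol; the gap, 0.3 kcal/mol, lies inside the margin.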